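In `CC(C)(C)[C:2]#[N+:3][CH-:8]/[CH:4]=[C:5](/C)[CH3:1]>>CC(C)(C)/[CH:2]=[N:3]/[CH:8]=[CH:4]\[C:5](C)=[CH2:1]` one bond has to be made, H1-C2, and one has to be broken, H1-C1. The step drawn here, read from left to right, is a [1,6] shift of hydrogen from a methyl group, cis to the dipole on the far carbon of the vinyl group, to the nitrile carbon of a C-vinyl nitrile ylide, giving a 2-azatriene. What else has to change in the drawn structures? C1-C5 rises to a double bond, C4-C8 rises to a double bond, C5-C4 drops to a single bond and C2-N3 drops from a triple to a double bond. C8 carries the formal negative charge and N3 the formal positive charge in the reactant; the product as drawn has neither. The hydrogen leaves C1 and arrives at C2, and the atoms between them are C5, C4, C8 and N3.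

The saddle point and the minima on both sides were optimised at B3LYP-D3(BJ)/def2-SVP; every other level here is a single point on those structures. Two things have to be known. How high is the barrier at the level of the geometry? And what do the other levels give on the same structures?

Unless the sentence names something else, read every energy as electronic energy at B3LYP-D3(BJ)/def2-SVP in the gas phase and every barrier as measured from the reactant at its lowest located minimum. The starting figure is a barrier that comes to 13.0 kcal/mol in electronic energy above the reactant at its lowest located minimum at B3LYP-D3(BJ)/def2-SVP in the gas phase. Is that number tied to the basis set? With the basis set swapped, the calculation has a barrier that comes to 13.1 kcal/mol in electronic energy above the reactant at its lowest located minimum at B3LYP-D3(BJ)/6-31G(d)//B3LYP-D3(BJ)/def2-SVP in the gas phase. Is it tied to functional and basis set as a pair? A different pairing yields a barrier that comes to 12.8 kcal/mol in electronic energy above the reactant at its lowest located minimum at PBE0-D3(BJ)/def2-TZVP//B3LYP-D3(BJ)/def2-SVP in the gas phase. Two further levels remain. One assigns the step a barrier that comes to 15.5 kcal/mol in electronic energy above the reactant at its lowest located minimum at M06-2X/6-311+G(d,p)//B3LYP-D3(BJ)/def2-SVP in the gas phase. The other assigns it a barrier that comes to 15.3 kcal/mol in electronic energy above the reactant at its lowest located minimum at ωB97M-V/def2-TZVP//B3LYP-D3(BJ)/def2-SVP in the gas phase.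

What of the other end of the path: how does the product stand against the reactant? The step comes out with a -22.6 kcal/mol reaction energy in electronic energy between the reactant and the product, each at its lowest located minimum at B3LYP-D3(BJ)/def2-SVP in the gas phase. Beside it stand a -23.6 kcal/mol reaction energy in electronic energy between the reactant and the product, each at its lowest located minimum at B3LYP-D3(BJ)/6-31G(d)//B3LYP-D3(BJ)/def2-SVP in the gas phase and a -22.9 kcal/mol reaction energy in electronic energy between the reactant and the product, each at its lowest located minimum at PBE0-D3(BJ)/def2-TZVP//B3LYP-D3(BJ)/def2-SVP in the gas phase. Then come a -25.8 kcal/mol reaction energy in electronic energy between the reactant and the product, each at its lowest located minimum at M06-2X/6-311+G(d,p)//B3LYP-D3(BJ)/def2-SVP in the gas phase and a -26.8 kcal/mol reaction energy in electronic energy between the reactant and the product, each at its lowest located minimum at ωB97M-V/def2-TZVP//B3LYP-D3(BJ)/def2-SVP in the gas phase.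

How far does each barrier stand from the starting figure? That has to be asked level by level, in the same order. For the swapped basis set, in electronic energy in the gas phase, the change from B3LYP-D3(BJ)/def2-SVP to B3LYP-D3(BJ)/6-31G(d)//B3LYP-D3(BJ)/def2-SVP moves the barrier, counted from the reactant at its lowest located minimum, by 0.1 kcal/mol: the two values count as about the same. For the next pairing, in electronic energy in the gas phase, the change from B3LYP-D3(BJ)/def2-SVP to PBE0-D3(BJ)/def2-TZVP//B3LYP-D3(BJ)/def2-SVP moves the barrier, counted from the reactant at its lowest located minimum, by 0.2 kcal/mol: the two values count as about the same. Then, in electronic energy in the gas phase, the change from B3LYP-D3(BJ)/def2-SVP to M06-2X/6-311+G(d,p)//B3LYP-D3(BJ)/def2-SVP raises the barrier, counted from the reactant at its lowest located minimum, by 2.5 kcal/mol. And for the remaining level, in electronic energy in the gas phase, the change from B3LYP-D3(BJ)/def2-SVP to ωB97M-V/def2-TZVP//B3LYP-D3(BJ)/def2-SVP raises the barrier, counted from the reactant at its lowest located minimum, by 2.3 kcal/mol.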